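Which groups sit on or next to the reacting atoms in `C=[C:9]=[C:1](C)[NH:7][C:6](=O)O>>[H]/[N:7]=[C:1](\C)[C:9](=C)[C:6](=O)O`? A methyl group sits on C1, a hydrogen on N7, and a carbonyl oxygen and a hydroxyl group on C6. Next to C9 stands a methylene end.

What is called its class here: steps of two public data sets, computed anew, whose bonds form, break and change in order between the same elements and in the same pattern as this one's.

What is the reactant? It is a carbamic acid whose nitrogen, N7, carries an allene. The allene is a chain of three carbons, running from the methylene end through C9 to C1, with two double bonds that meet at C9. C9 is the central carbon of that chain and bears no hydrogen. N7 stands between C1 and C6 and is joined to each by a single bond.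

Which bonds change, and between which atoms? The carboxyl group, made up of C6 and its two oxygens, leaves N7 and takes its place on C9. N7-C6 breaks and C6-C9 forms. N7-C1 rises to a double bond, and C1-C9 drops to a single bond. The double bond between C9 and the methylene end is drawn on both sides of the reaction.

What shape do the reacting atoms take on the way? At the saddle point N7, C1, C9 and C6 form a ring of four atoms.

What is new in the product? It holds an imine, with N7 still bearing its hydrogen and C1 its methyl group, and a carboxyl group on C9. The molecule is an acrylic acid that carries the imine carbon C1 on C9.

Counted from the minimum at the reactant end of the path: electronic energies, gas phase, geometries from B3LYP-D3(BJ)/def2-SVP throughout.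

53.9 kcal/mol at B3LYP/def2-SVP, 53.4 kcal/mol at B3LYP-D3(BJ)/def2-SVP: this step's barrier moves by -0.5 kcal/mol between the two.

For that change the class's median is -0.1 kcal/mol over 196 steps computed alike; eight of ten lie between -1.3 kcal/mol and +0.7 kcal/mol; this step lies inside that span.

Between B3LYP/def2-SVP and B3LYP-D3(BJ)/def2-SVP the class's median move is small, -0.1 kcal/mol: on a next step of this class computed alike it is the allowance that counts: 1.2 kcal/mol around the barrier at B3LYP/def2-SVP with the median added, as in eight of ten or more of these steps.

On this step itself 53.9 kcal/mol with the median added gives 53.8 kcal/mol, 0.4 kcal/mol from the 53.4 kcal/mol at B3LYP-D3(BJ)/def2-SVP: within that allowance; with nothing added the two barriers lie 0.5 kcal/mol apart; this step is itself among the 196 steps counted.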